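A: Take `CCc1ccc(/[C:5]([N:9]=[N+:8]=[N-:6])=[N:1]\C)cc1>>CCc1ccc(-[c:5]2[n:9][n:8][n:6][n:1]2C)cc1`. The one bond that has to be made is N1-N6, and it joins the nitrogen bearing the methyl group to the terminal nitrogen of the azide chain. Nothing is drawn as broken.

B: What is drawn around that new bond?

A: On the left, C5 has a double bond to N1 and a single bond to N9. The chain N9, N8, N6 carries a positive formal charge on N8 and a negative one on N6. On the right, the product has a five-membered ring of one carbon and four nitrogens, with the methyl group on a ring nitrogen and the ethylphenyl group on the ring carbon.

B: Then name the step.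

A: The step drawn here, read from left to right, is an azide-tetrazole ring closure.

B: How high is the saddle point between these two structures? And how far does that number differ from one level to another?

A: The saddle point and the minima on both sides were optimised at B3LYP-D3(BJ)/def2-SVP, and every other level here is a single point on those geometries. Unless something else is named, an energy here is an electronic energy at B3LYP-D3(BJ)/def2-SVP in the gas phase, and a barrier is counted from the reactant at its lowest located minimum. The calculation gives a barrier of 13.0 kcal/mol in electronic energy above the reactant at its lowest located minimum at B3LYP-D3(BJ)/def2-SVP in the gas phase.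

B: And what separates the two sides of the step?

A: Here the computed value is a -18.2 kcal/mol reaction energy in electronic energy between the separate, relaxed molecules of the two sides at B3LYP-D3(BJ)/def2-SVP in the gas phase.

B: Now let the basis set alone change. What does B3LYP-D3(BJ)/6-31G(d) give?

A: For the climb it has a barrier of 11.5 kcal/mol in electronic energy above the reactant at its lowest located minimum at B3LYP-D3(BJ)/6-31G(d)//B3LYP-D3(BJ)/def2-SVP in the gas phase. The two sides come out with a -20.9 kcal/mol reaction energy in electronic energy between the separate, relaxed molecules of the two sides at B3LYP-D3(BJ)/6-31G(d)//B3LYP-D3(BJ)/def2-SVP in the gas phase. Set against B3LYP-D3(BJ)/def2-SVP, B3LYP-D3(BJ)/6-31G(d)//B3LYP-D3(BJ)/def2-SVP lowers the barrier, counted from the reactant at its lowest located minimum, by 1.5 kcal/mol, both in electronic energy in the gas phase.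

B: Next, a change of functional and basis set at once: what about PBE0-D3(BJ)/def2-TZVP?

A: That single point yields a barrier of 13.8 kcal/mol in electronic energy above the reactant at its lowest located minimum at PBE0-D3(BJ)/def2-TZVP//B3LYP-D3(BJ)/def2-SVP in the gas phase, and for the two sides it yields a -22.9 kcal/mol reaction energy in electronic energy between the separate, relaxed molecules of the two sides at PBE0-D3(BJ)/def2-TZVP//B3LYP-D3(BJ)/def2-SVP in the gas phase. Set against B3LYP-D3(BJ)/def2-SVP, PBE0-D3(BJ)/def2-TZVP//B3LYP-D3(BJ)/def2-SVP moves the barrier, counted from the reactant at its lowest located minimum, by 0.8 kcal/mol, which counts as about the same, both in electronic energy in the gas phase.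

B: And ωB97M-V/def2-TZVP?

A: Its climb comes out as a barrier of 13.8 kcal/mol in electronic energy above the reactant at its lowest located minimum at ωB97M-V/def2-TZVP//B3LYP-D3(BJ)/def2-SVP in the gas phase. Its value for the two sides is a -23.6 kcal/mol reaction energy in electronic energy between the separate, relaxed molecules of the two sides at ωB97M-V/def2-TZVP//B3LYP-D3(BJ)/def2-SVP in the gas phase. Set against B3LYP-D3(BJ)/def2-SVP, ωB97M-V/def2-TZVP//B3LYP-D3(BJ)/def2-SVP moves the barrier, counted from the reactant at its lowest located minimum, by 0.8 kcal/mol, which counts as about the same, both in electronic energy in the gas phase.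

B: And what does ωB97X-D/def2-SVP give?

A: The saddle point stands at a barrier of 14.2 kcal/mol in electronic energy above the reactant at its lowest located minimum at ωB97X-D/def2-SVP//B3LYP-D3(BJ)/def2-SVP in the gas phase. The two sides are separated by a -23.5 kcal/mol reaction energy in electronic energy between the separate, relaxed molecules of the two sides at ωB97X-D/def2-SVP//B3LYP-D3(BJ)/def2-SVP in the gas phase. Set against B3LYP-D3(BJ)/def2-SVP, ωB97X-D/def2-SVP//B3LYP-D3(BJ)/def2-SVP raises the barrier, counted from the reactant at its lowest located minimum, by 1.2 kcal/mol, both in electronic energy in the gas phase.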